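Start with what is drawn. The ethoxy member is `CCO[C:4]1=[CH:7][CH:8]=[CH:1][C:6](C)(C)[S:9]1` and the formyl member is `C[C:6]1(C)[CH:1]=[CH:8][CH:7]=[C:4](C=O)[S:9]1`. Both are the same sulfur ring with the same two methyl groups on C6. S9 sits between C6 and C4, and the ring runs on from C4 through C7, C8 and C1 back to C6. The one difference is the group on C4: ethoxy, joined through its oxygen, or formyl, joined through its carbonyl carbon.

The step is drawn as `CCO[C:4]1=[CH:7][CH:8]=[CH:1][C:6](C)(C)[S:9]1>>CCO[C:4](/[CH:7]=[CH:8]\[CH:1]=[C:6](C)C)=[S:9]` for the ethoxy member and as `C[C:6]1(C)[CH:1]=[CH:8][CH:7]=[C:4](C=O)[S:9]1>>C[C:6](C)=[CH:1]/[CH:8]=[CH:7]\[C:4](C=O)=[S:9]` for the formyl member. S9-C6 breaks and the ring opens to a chain. S9-C4, C8-C7 and C6-C1 each rise to a double bond, and C7-C4 and C1-C8 each drop to a single bond. The group that was changed stands on C4, one atom away from the breaking bond, on the carbon that ends up double-bonded to S9.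

From these structures the forecaster reasoned that the ethoxy oxygen would feed electrons into the new carbon-sulfur double bond. It expected that help to reach the transition state as well, easing the positive character building up at C4. The forecaster thought the formyl group would do the reverse, sitting on that same carbon and destabilising the transition state. The formyl product would get no comparable benefit. The forecaster concluded that the ethoxy member would have the lower barrier by a moderate but clear margin.

What follows is electronic energy at ωB97M-V/def2-TZVP on geometries from B3LYP-D3(BJ)/def2-SVP in the gas phase, with each barrier counted from the reactant at its lowest located minimum, wherever nothing else is named. As to the two members, the blind forecast that the ethoxy member would have the lower barrier holds: the barrier in electronic energy above the reactant at its lowest located minimum at ωB97M-V/def2-TZVP//B3LYP-D3(BJ)/def2-SVP in the gas phase for the formyl member, 31.6 kcal/mol, is higher than that for the ethoxy member, 25.4 kcal/mol. The blind forecast of 3.0 kcal/mol for the gap by which the ethoxy member would lie below the other, both barriers taken in electronic energy above the reactant at its lowest located minimum at ωB97M-V/def2-TZVP//B3LYP-D3(BJ)/def2-SVP in the gas phase, came out 3.2 kcal/mol too small.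

Set side by side in the calculation, the barrier in electronic energy above the reactant at its lowest located minimum at ωB97M-V/def2-TZVP//B3LYP-D3(BJ)/def2-SVP in the gas phase of the formyl member lies 6.2 kcal/mol above that of the ethoxy member. A second pair of barriers stands beside these: the barrier in electronic energy above the reactant at its lowest located minimum at B3LYP-D3(BJ)/def2-SVP in the gas phase for the ethoxy member, 16.4 kcal/mol, is lower than that for the formyl member, 23.8 kcal/mol.

Now to the transition state of each member. The bond orders are of Wiberg's kind, in the IAO basis and the charges are IAO charges, at B3LYP-D3(BJ)/def2-SVP. The transition state is late in both members. Each step ends at its open chain, and the reaction energy in electronic energy between the reactant and the product, each at its lowest located minimum at ωB97M-V/def2-TZVP//B3LYP-D3(BJ)/def2-SVP in the gas phase for the ethoxy member, 5.5 kcal/mol, is lower than that for the formyl member, 20.8 kcal/mol.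

The breaking bond S9-C6 is the one to ask about next, one end at a time. At the C6 end of the bond, the charge on C6 at the transition state of the ethoxy member, 0.13 e, and that at the transition state of the formyl member, 0.13 e, are about the same. At the S9 end, beside C4, the charge on S9 at the transition state of the ethoxy member, -0.15 e, is more negative than that at the transition state of the formyl member, -0.07 e.

Does the charge on S9 at the transition state go along with the barrier here?

In this pair the lower barrier in electronic energy above the reactant at its lowest located minimum at ωB97M-V/def2-TZVP//B3LYP-D3(BJ)/def2-SVP in the gas phase goes with the more negative charge on S9 at the transition state.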